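Take the step `C=[C:3](/[CH:5]=[CH:2]\[NH2:9])[CH:6](C)O>>C[CH2:6]O.[H]/[N:9]=[CH:2]/[CH:5]=[C:3]=C` and read the groups off it: C6 bears a methyl group and a hydroxyl group, and an amino nitrogen, N9, sits on C2 at the end of the chain. A carbon-hydrogen bond forms, a carbon-carbon bond breaks, a hydrogen-nitrogen bond breaks, a carbon-carbon single bond becomes a double bond, a carbon-nitrogen single bond becomes a double bond and a carbon-carbon double bond becomes a single bond: this step and the other members of its class, steps that start from one molecule, taken from a public data set and computed anew, share this pattern of bonds. The class takes in which changing bonds share an atom and leaves out all else in a structure; in size the members go up to 9 non-hydrogen atoms. What is the one molecule you start from? It is a diene with the amino group at one end and, on its inner carbon C3, a side chain whose carbon C6 is a secondary alcohol carbon. C3 also holds a methylene end by a double bond, and C5 joins C3 to C2. Which hydrogen changes partner? It is H9 on the nitrogen: N9-H9 breaks and C6-H9 forms. C6 parts from the chain in the same step, as C6-C3 breaks. Along the chain, N9-C2 rises to a double bond, C5-C2 drops to a single bond, and C3-C5 rises to a double bond. Where do the reacting atoms stand at the saddle point? They form a ring of six atoms: C6, H9, N9, C2, C5 and C3. What comes out? You get ethanol, where C6 now bears the former H9, and an imine carrying an allene, where C3 has double bonds to both its neighbours. Geometries from B3LYP-D3(BJ)/def2-SVP; on them electronic energies in the gas phase, barriers from the minimum at the reactant end of the path. This step's barrier reads 82.1 kcal/mol at M06-2X/def2-TZVP and 82.5 kcal/mol at ωB97M-V/def2-TZVP, a move by +0.4 kcal/mol. The class's own record, 30 steps computed alike: a median move of +0.4 kcal/mol, eight of ten from -0.7 kcal/mol to +1.2 kcal/mol: this step lies inside that span. The class's median move is small, +0.4 kcal/mol, so it is the allowance that counts; what carries over to a next step computed alike is the barrier at M06-2X/def2-TZVP plus the class's median, with an allowance of 1.1 kcal/mol, as an estimate of the barrier at ωB97M-V/def2-TZVP: of the steps counted, eight of ten or more bear that out. Left as it stands, this step's 82.1 kcal/mol at M06-2X/def2-TZVP lies 0.4 kcal/mol from its barrier at ωB97M-V/def2-TZVP; adding the median gives 82.5 kcal/mol and leaves 0.0 kcal/mol: within the allowance. This step is itself among the 30 steps counted.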